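`c1csc(CN[C:8]([C@H:7]2[N:9]([c:5]3[cH:1]cc(Cl)c(Cl)c3)[CH2:6][CH2:3][N:4](C(=O)CO)[CH2:2]2)=O)c1`

The part that moves is the ring C7-C2-N4-C3-C6-N9, and here it is in the drawing: `c1csc(CN[C:8]([C@H:7]2[N:9]([c:5]3[cH:1]cc(Cl)c(Cl)c3)[CH2:6][CH2:3][N:4](C(=O)CO)[CH2:2]2)=O)c1` The step is a piperazine ring passing out of its chair. Reading around that ring, N4 carries the hydroxyacetyl group, N9 carries the dichlorophenyl ring through C5, and C7 carries the carboxamide carbon C8, whose amide nitrogen leads through a methylene to a thiophene. N4 and N9 face each other across the ring, C7 sits between C2 and N9, and C2, C3 and C6 are plain methylene carbons. No bond forms or breaks along the way, and start and end are drawn alike. The chlorines sit on adjacent carbons of the aryl ring. C8 on C7 is axial in the starting chair. The path starts from this chair, which need not be the lower one. The source of the energies and coordinates is OrbMol v2 (a neural network potential). Okay, forecast first, numbers after.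

The forecaster began from the ring nitrogens: N4, as an amide nitrogen, looked essentially planar, N9 looked partly planar through conjugation with the aryl ring, and both were taken to loosen the torsions around them, so that leaving the chair ought to cost somewhat less than in plain cyclohexane. C8 was read as axial for a good reason, since that position avoided a clash of an equatorial carboxamide with the aryl ring on N9; the forecaster mistakenly also counted a clash with the acyl group on N4 beside C2, though an equatorial C8 points away from that group. The forecaster reckoned that a twist-boat could keep C8 pseudo-axial, so that this relief was not wholly lost. Against that, the aryl ring had to stay conjugated with N9, and the path forced eclipsing along C2-C7 and C3-C6 with C8 passing close to its neighbours, which pushed the barrier up a little relative to an unsubstituted acylpiperazine. In the gas phase, the forecaster also pictured the amide hydrogen of the side chain reaching the carbonyl of the hydroxyacetyl group across the twisting ring. That contact was thought to stabilise the end form, unless the start already held a comparable contact with N9 or the hydroxyl. The forecaster therefore placed the end form below a normal twist form, though still above the chair, and set the barrier a little under that of cyclohexane.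

Now for the calculation. The ring sets out as a chair and finishes as a boat-like form. Note to self: keep an eye on the ring, on N4 and on the aryl ring as the path goes. The total pucker of the ring reads 0.54 Å at the saddle point, against 0.54 Å in the chair and 0.72 Å in the boat-like form. The angle sum at N4 is about 355° in the chair, 357° at the transition state and about 355° in the boat-like form. The tilt about N9-C5, counted from flat, is about 0° at the transition state. The potential was built to copy ωB97M-V with def2-TZVPD. On to the energies. Values are gas-phase electronic energy, measured from the starting form, where nothing else is named. The climb out of the chair comes to a barrier of 5.3 kcal/mol in electronic energy. One starting conformer lies behind the barrier. The guess for the barrier in electronic energy, 8.5 kcal/mol, turned out 3.2 kcal/mol too high. The thermal correction gives a barrier of 5.6 kcal/mol in free energy at 298 K, low modes after Grimme. The top of the path also sets a barrier of 4.0 kcal/mol in electronic energy for the way back. The second minimum sits 1.3 kcal/mol above the first in electronic energy. In free energy at 298 K, the end minus the start is 1.0 kcal/mol. On the end minus the start in electronic energy the forecaster offered 3.5 kcal/mol, which is 2.2 kcal/mol too high. This is the first leg of a ring inversion; the way on to the other chair was not computed.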